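As drawn, the first structure, `[CH2:9]=[C:3](C)[CH:6](N)[N:5]([CH3:2])[NH2:4]`, is an open chain built around one carbon, C6. With its labels it reads `C[C:3](=[CH2:9])[CH:6](N)[N:5]([NH2:4])[CH3:2]`. C6 carries a hydrogen, an amino group, the alkene carbon C3 and the nitrogen N5. C3 bears a methyl group and a double bond to the methylene carbon C9. N5 is the substituted nitrogen of a hydrazine unit. It bears the methyl carbon C2, one of whose hydrogens is H2, and the terminal nitrogen N4, one of whose two hydrogens is H4. There is no ring and no formal charge anywhere in the drawing.

Which of several like atoms carries a label into the next step is our convention, no finding; otherwise an atom keeps its label throughout. From the first structure to the last, by the labels: C9-H2, C6-H4 and C3-C2 are there at the end and were not at the start; H2-C2, C6-N5 and N4-H4 were there at the start and are not at the end.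

Which molecules stand between these two ends? How high is each saddle point, and how far has each bond come there?

In step 1 C9-H2 forms and H2-C2 and C6-N5 break. Counting round the atoms involved gives C9, C3, C6, N5, C2 and H2. At the saddle point the reacting atoms form a ring of six atoms. The link between C6 and N5 was the only tie between the carbon part and the nitrogen part, and with it gone the molecule splits into two. The drawings show what the neighbouring bonds do. C3-C6 rises to a double bond, C9-C3 drops to a single bond, and C2-N5 rises to a double bond. The carbon part is `CC(C)=CN`, with labels `C[C:3]([CH3:9])=[CH:6]N`. In it C9 is a methyl carbon bearing the former H2, and C3 is double bonded to C6, which keeps its amino group. The nitrogen part is `C=NN`, with labels `[NH2:4][N:5]=[CH2:2]`. In it C2 has become a methylene carbon double bonded to N5, and N4 keeps both its hydrogens, H4 among them. All atoms of the reactant are found in these two products.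

What does this cost?

At B3LYP-D3/TZVP in the gas phase, all energies are electronic energies, without zero-point or thermal corrections; a barrier counts from the side before its step, each molecule optimised on its own. The RGD1 data set reports no path followed from any of these saddle points at a DFT level: it tied each to its reaction by a trained classifier; the energies, at B3LYP-D3/TZVP, are the set's; the bond orders and charges, at B3LYP-D3(BJ)/def2-SVP on its geometries, are ours.

For this step the calculation finds a barrier of 39.3 kcal/mol for step 1. Beside it stands a reaction energy of 4.6 kcal/mol for step 1. The way back has a reverse barrier of 34.7 kcal/mol for step 1.

How far has each bond come in the one picture at the top? The saddle point shows C9-H2 at 1.58 Å and H2-C2 at 1.26 Å and C6-N5 at 2.35 Å at the saddle point of step 1. For what comes next, by bond order is meant the Wiberg bond order in the IAO basis, by charge the IAO charge, at B3LYP-D3(BJ)/def2-SVP on the data set's geometries. For the bonds that form or break, the saddle point has a C9-H2 bond order of 0.32 at the saddle point of step 1, an H2-C2 bond order of 0.61 and a C6-N5 bond order of 0.27. The bonds that only change their order show a C2-N5 bond order of 1.30, a C3-C6 bond order of 1.42 and a C9-C3 bond order of 1.37.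

The second step takes these two molecules, `C[C:3]([CH3:9])=[CH:6]N` and `[CH2:2]=[N:5][NH2:4]`, as its reactants. In step 2 C6-H4 and C3-C2 form and N4-H4 breaks. Here the atoms involved are C6, H4, N4, N5, C2 and C3. At the saddle point the reacting atoms form a ring of six atoms. In the drawings N4-N5 rises to a double bond, C2-N5 drops to a single bond, and C3-C6 drops to a single bond. The two reactants become one molecule, `[H]/N=N/CC(C)(C)CN`, with labels `[H]/[N:4]=[N:5]/[CH2:2][C:3](C)([CH3:9])[CH2:6]N`. Several things can be read off it. C3 is a carbon with four carbon neighbours: two methyl groups, C2 and C6. C6 is a methylene carbon with its amino group and the former H4. C2 is a methylene carbon between C3 and N5. N5 and N4 make up a diazene unit, with one hydrogen on N4. The product is an open chain, as the reactants are.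

How high is the saddle point of this addition? The computed result is a barrier of 34.2 kcal/mol for step 2. With it comes a reaction energy of -8.8 kcal/mol for step 2. The way back has a reverse barrier of 43.0 kcal/mol for step 2.

Which of the changing bonds has come how far here? The optimised structure has C6-H4 at 1.52 Å and C3-C2 at 1.88 Å and N4-H4 at 1.17 Å at the saddle point of step 2. In bond orders it shows a C6-H4 bond order of 0.30, a C3-C2 bond order of 0.60 and an N4-H4 bond order of 0.62. Round the remainder of the ring there are an N4-N5 bond order of 1.36, a C2-N5 bond order of 1.34 and a C3-C6 bond order of 1.24.

With the last structure reached, the two steps can be laid on one energy scale.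

The numbers do not say that a molecule would take this road: the data set holds each step as an entry of its own, and the joining is ours: one entry's product side is the next entry's reactant side, and its energies in the two entries agree within 0.05 kcal/mol.

How is the height of the second saddle point made up? The products of step 1 lie 4.6 kcal/mol above the starting molecule; step 2's barrier is 34.2 kcal/mol; so its saddle point lies 38.8 kcal/mol above the starting molecule. On the top of the profile: the highest point of this chain is the saddle point of step 1, 39.3 kcal/mol above the starting molecule. Counted as a rise: the largest rise from a point of this chain to a later saddle point is 39.3 kcal/mol, from the starting molecule to the saddle point of step 1. As for the last structure, this chain ends 4.2 kcal/mol below the starting molecule. As for singling out one step: step 1's barrier, 39.3 kcal/mol, is the largest, but the largest rise to step 2's saddle point lies within 3.0 kcal/mol of it: no step of this chain is called the slowest.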